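`O=[C:2]=[CH:3]Br.COC(C[CH:5]=[O:4])OC>>COC(C[C@@H:5]1[C@@H:3](Br)[C:2](=O)[O:4]1)OC`

`C[CH:3]=[C:2]=O.COC(C[CH:5]=[O:4])OC>>COC(C[C@@H:5]1[C@@H:3](C)[C:2](=O)[O:4]1)OC`

The two reactions drawn here belong to one class: read from left to right, each is a [2+2] cycloaddition of a ketene with a carbonyl compound to a beta-lactone.

In both the bromo member and the methyl member the carbonyl partner is the same aldehyde, `COC(C[CH:5]=[O:4])OC`, and the same labelled atoms react. In that aldehyde C5 is the carbonyl carbon, double-bonded to O4, and it carries a hydrogen and a methylene link to a carbon with two methoxy groups; this chain stays untouched. The other partner is a ketene, `O=[C:2]=[CH:3]Br` in the bromo member and `C[CH:3]=[C:2]=O` in the methyl member: C3 is double-bonded to C2, and C2 is double-bonded to an oxygen that takes part in neither new bond. Two bonds form, C3-C5 and C2-O4. C3-C2 drops to a single bond, and C5-O4 drops to a single bond. The one group that is changed stands on C3: a bromine atom in the bromo member, a methyl group in the methyl member. C3 also carries a hydrogen and is itself an end of the new C3-C5 bond. Each product is a beta-lactone, a four-membered ring of three carbons and one oxygen. In it, C2 is the ring carbonyl carbon, C3 bears the changed group, and C5 bears the side chain with the methoxy groups.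

No structure is optimised anew in the solvent model: the geometries are the gas-phase ones; the numbers compared are electronic energies at B3LYP-D3(BJ)/def2-SVP; for either member a barrier is the height above the separated molecules; two barriers that lie 1.0 kcal/mol or less apart count as too close to call. For the bromo member the barrier in the gas phase is 10.8 kcal/mol, for the methyl member it is 17.8 kcal/mol: the bromo member has the lower barrier, by 7.0 kcal/mol. In a conductor-like polarizable continuum model of acetonitrile the calculation gives 11.1 kcal/mol for the bromo member and 16.8 kcal/mol for the methyl member; the gap is 5.7 kcal/mol, and the lower barrier is the bromo member's. Going from the gas phase to the conductor-like model of acetonitrile, the barrier of the bromo member moves by +0.3 kcal/mol, that of the methyl member by -1.0 kcal/mol; taken as the methyl member's barrier less the bromo member's, the gap is +7.0 kcal/mol in the gas phase and +5.7 kcal/mol in the conductor-like model of acetonitrile, a move of 1.3 kcal/mol. Taking the counted pairs of the class together, 455 pairs of 355 reactions, the same change of medium moves a barrier by 0.9 kcal/mol in the median and a pair's gap by 0.7 kcal/mol, sizes without sign; eight of ten gaps move by 1.5 kcal/mol or less; among the 332 pairs with a called gap in the gas phase the order is the same in the conductor-like model of acetonitrile for 306, the other way round for 5 and too close to call for 21; the count takes in this pair too. When a further pair of the class is taken up, what the gap is in the gas phase serves as the estimate in the conductor-like model of acetonitrile, and eight of ten stay within 1.5 kcal/mol of that; a barrier by itself moves by 0.9 kcal/mol in the median, more than a gap (0.7 kcal/mol) but less than twice as far; these numbers are on the change of medium alone, not on how true the continuum model is. For this pair the gap's move is 1.3 kcal/mol: within the 1.5 kcal/mol that covers eight cases of ten; and the order stands: the lower barrier is the bromo member's in the gas phase and in the conductor-like model of acetonitrile.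

How often such an estimate holds was counted on some computed cases of the class; for further cases it may hold less often.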